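Two bonds to make in `CO[C:9]([CH:6]=[CH2:8])=[CH2:1].O=[N+]([O-])/[CH:5]=[CH:3]/C(F)(F)F>>CO[C:9]1=[CH:6][CH2:8][C@H:3](C(F)(F)F)[C@@H:5]([N+](=O)[O-])[CH2:1]1`: C8-C3 forms, and C1-C5 forms. No bond breaks outright. C8-C6 drops to a single bond. C9-C1 drops to a single bond. C3-C5 drops to a single bond. C6-C9 rises to a double bond.

As drawn, from left to right, this step is a Diels-Alder reaction.

I read the partners next. In `[CH2:8]=[CH:6][C:9](=[CH2:1])OC` the methoxy group stands on C9, and C1 and C8 are the methylene ends. In `O=[N+]([O-])/[CH:5]=[CH:3]/C(F)(F)F` the nitro group stands on C5 and the trifluoromethyl group on C3. The drawn product `CO[C:9]1=[CH:6][CH2:8][C@H:3](C(F)(F)F)[C@@H:5]([N+](=O)[O-])[CH2:1]1` holds a six-membered ring: C9, C6, C8, C3, C5, C1.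

Now the saddle point. There the reacting atoms form a ring of six atoms, and the shape is endo. The calculation optimised that saddle point and the minima on both sides at B3LYP-D3(BJ)/def2-SVP in the gas phase. Every other level I use is a single point on those geometries. Two questions stay open. How high is the barrier at each level? How large is the reaction energy at each level?

What follows is electronic energy at B3LYP-D3(BJ)/def2-SVP in the gas phase, with each barrier counted from the separated molecules, wherever nothing else is named.

I begin with the level of the geometries. The calculation puts the step at a barrier of 3.5 kcal/mol at B3LYP-D3(BJ)/def2-SVP in the gas phase, in electronic energy, above the separated molecules. For the whole step it has a reaction energy of -54.8 kcal/mol at B3LYP-D3(BJ)/def2-SVP in the gas phase, in electronic energy, between the separate, relaxed molecules of the two sides. I note both and move on.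

I keep the basis set and turn to B3LYP/def2-SVP. Here the step has a barrier of 15.0 kcal/mol at B3LYP/def2-SVP//B3LYP-D3(BJ)/def2-SVP in the gas phase, in electronic energy, above the separated molecules. In electronic energy in the gas phase, the change from B3LYP-D3(BJ)/def2-SVP to B3LYP/def2-SVP//B3LYP-D3(BJ)/def2-SVP raises the barrier, counted from the separated molecules, by 11.5 kcal/mol. The whole step comes to a reaction energy of -46.2 kcal/mol at B3LYP/def2-SVP//B3LYP-D3(BJ)/def2-SVP in the gas phase, in electronic energy, between the separate, relaxed molecules of the two sides.

Now a different basis set, with PBE0-D3(BJ)/def2-TZVP. This single point yields a barrier of 7.3 kcal/mol at PBE0-D3(BJ)/def2-TZVP//B3LYP-D3(BJ)/def2-SVP in the gas phase, in electronic energy, above the separated molecules. In electronic energy in the gas phase, the change from B3LYP-D3(BJ)/def2-SVP to PBE0-D3(BJ)/def2-TZVP//B3LYP-D3(BJ)/def2-SVP raises the barrier, counted from the separated molecules, by 3.8 kcal/mol. Beside it stands a reaction energy of -57.0 kcal/mol at PBE0-D3(BJ)/def2-TZVP//B3LYP-D3(BJ)/def2-SVP in the gas phase, in electronic energy, between the separate, relaxed molecules of the two sides.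

Same basis set, another functional: M06-2X/def2-TZVP. I write down a barrier of 11.0 kcal/mol at M06-2X/def2-TZVP//B3LYP-D3(BJ)/def2-SVP in the gas phase, in electronic energy, above the separated molecules. In electronic energy in the gas phase, the change from B3LYP-D3(BJ)/def2-SVP to M06-2X/def2-TZVP//B3LYP-D3(BJ)/def2-SVP raises the barrier, counted from the separated molecules, by 7.5 kcal/mol. The computed end of the step is a reaction energy of -53.4 kcal/mol at M06-2X/def2-TZVP//B3LYP-D3(BJ)/def2-SVP in the gas phase, in electronic energy, between the separate, relaxed molecules of the two sides.

One level remains, ωB97X-D/6-311+G(d,p), with a basis set of its own. It comes out with a barrier of 11.3 kcal/mol at ωB97X-D/6-311+G(d,p)//B3LYP-D3(BJ)/def2-SVP in the gas phase, in electronic energy, above the separated molecules. In electronic energy in the gas phase, the change from B3LYP-D3(BJ)/def2-SVP to ωB97X-D/6-311+G(d,p)//B3LYP-D3(BJ)/def2-SVP raises the barrier, counted from the separated molecules, by 7.8 kcal/mol. I close the list with a reaction energy of -56.6 kcal/mol at ωB97X-D/6-311+G(d,p)//B3LYP-D3(BJ)/def2-SVP in the gas phase, in electronic energy, between the separate, relaxed molecules of the two sides.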